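At the saddle point, how much of the new bond to oxygen is in place, and how much of the old bond to bromine is left? Here are the two sides of the step: `c1(/C(=N\[H])N)cc2cc(-c3[c:7](c(ccc3)N3CCCCC3)[O-:9])[nH]c2cc1.C[CH2:3][Br:5]>>N(=C(/c1ccc2c(cc([nH]2)-c2[c:7]([O:9][CH2:3]C)c(ccc2)N2CCCCC2)c1)N)/[H].[Br-:5]`. As drawn, the step is a halide displacement at carbon by an aryloxide.

Read the structures. The substrate carries its negative charge on O9, and O9 sits on the ring carbon C7. The two ring carbons beside C7 both bear a group: one holds the nitrogen of a piperidine ring, the other holds the indole. In the bromoethane, C3 is a methylene carbon with a methyl group and Br5 on it. O9-C3 forms and C3-Br5 breaks. In the product, O9 holds the ethyl group and Br5 is a bromide ion. That leaves plain questions. How long are those two bonds at the transition state? How much bonding does each have there? Does O9 stand opposite Br5 across C3? Which partner gives up electrons? And how high is the climb?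

The carbon-bromine bond shows C3-Br5 measuring 1.98 Å at the path's reactant end, and a C3-Br5 distance of 2.49 Å in the transition state. The new bond shows O9-C3 at 2.03 Å at the transition state, against an O9-C3 distance of 1.46 Å in the path's last minimum.

A word on the next numbers: GFN2-xTB provided the Wiberg bond orders and the charges. The calculation yields a bond order of 0.33 for O9-C3 in the transition state beside a bond order of 0.48 for C3-Br5. The bond that ties O9 to the ring has a bond order of 1.26 for C7-O9.

As for the line-up of the three atoms, the optimised structure shows O9-C3-Br5 at 166° at the transition state.

On the electrons, the substrate has given up charge at the saddle point, and the bromoethane has taken up charge at the saddle point.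

Now the climb. The neural network potential OrbMol v2 gave energies and geometries. Throughout, the scale is gas-phase free energy (Grimme's treatment of low modes, 1 atm and 298 K), from the two partners' complex, unless noted. This step carries an 18.0 kcal/mol barrier. The barrier is that of one starting conformer. The potential was built to copy ωB97M-V in def2-TZVPD.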